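What sits next to the metal? Here is the step. `O=c1[nH]cc([C:4](CO)=[O:5])c(=O)[nH]1.[RuH2:6]<-1<-2(<-[NH:3](CC[P]2(C(C)C)C(C)C)CC[P]1(C(C)C)C(C)C)<-[C-]#[O+]>>O=c1[nH]cc([C@@H:4](CO)[O-:5])c(=O)[nH]1.[RuH+:6]<-1<-2(<-[NH:3](CC[P]2(C(C)C)C(C)C)CC[P]1(C(C)C)C(C)C)<-[C-]#[O+]`. In the starting complex Ru6 carries carbon monoxide and an amine pincer with two diisopropylphosphino arms. Hydrides sit on Ru6 as well: H6, the one that travels, and an unlabelled one. Note that N3 of the pincer carries H3. Arrows in the drawing mark ligands that give both electrons of the bond. The partner is a uracil ring with a ketone on one ring carbon; C4 is the ketone carbon, O5 its oxygen, and a hydroxymethyl group sits on C4 too. The two drawn molecules form a single complex at the start. The step is the shift of a hydride from a pincer complex of ruthenium to a carbonyl group, as far as the ion pair. As the drawing has it, C4-H6 forms, and Ru6-H6 breaks. The energies and coordinates stem from OrbMol v2, a neural network potential. In the drawn end O5 carries a negative charge and Ru6 a positive one, and Ru6 keeps its unnamed hydride.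

The forecaster saw the drawing, the kind of step, the method and a note on the starting form, and no number. The forecaster judged H6 strongly hydridic, with a second hydride or a strong donor opposite it, and it reasoned that N3-H3 offered a hydrogen bond to O5 and organised an outer-sphere approach. It held the carbonyl a good acceptor, conjugated to an electron-poor uracil ring and pulled on by the hydroxymethyl group, which could later hydrogen-bond to the developing alkoxide, and it expected a barrier well below that of a plain ketone. Against this, it reasoned, the ion pair had to pay for charge separation with nothing around it for support, and Ru6 ended with an open site that the alkoxide could not fully fill. It expected a tight pair all the same, with electrostatic attraction and the strong hydrogen bond from H3 to O5 recovering much of the cost, and it judged the end modestly uphill. From that mildly uphill step the forecaster expected a saddle point somewhat late but not extreme, with Ru6-H6 stretched and C4-H6 still long but clearly formed.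

What does the calculation give for the energies? OrbMol v2 approximates ωB97M-V/def2-TZVPD; a small network trained at that level on similar steps corrected its electronic energies. Zero-point energy is missing from the electronic energies, while a hydrogen moves in this step. The scale is gas-phase electronic energy, from the starting minimum. The step has to cross an activation barrier of 5.5 kcal/mol. Just one starting arrangement and conformer of the partners was followed. On the barrier the forecaster gave 9.0 kcal/mol, which is 3.5 kcal/mol too high. The end lies 3.1 kcal/mol below the start. For end minus start the guess came to 4.0 kcal/mol, 7.1 kcal/mol too high.

Where is H6 in transit? C4-H6 reads 1.74 Å in the transition structure, and Ru6-H6 is 1.77 Å at the saddle. How far off was the forecast here? The guess of 1.55 Å for C4-H6 in the transition state came out 0.19 Å too short, and the guess for Ru6-H6 at the saddle point, 1.82 Å, turned out 0.05 Å too long. What is the amine hydrogen doing meanwhile? N3-H3 measures 1.03 Å at the transition state, and at the transition state O5···H3 is 1.83 Å. And how straight is the path of each hydrogen? The angle Ru6-H6-C4 is 147° at the saddle, and the angle N3-H3-O5 is 161° at the saddle point. What of the ketone and the pincer? O5-C4 is 1.24 Å in the transition structure, and Ru6-N3 is 2.18 Å at the saddle. How does the step finish? At the end H3 is still on N3 and holds O5, and the two ions lie together as a pair. At the end H6 still bridges to Ru6, a contact that is not drawn. No bond lengths are given for the start and the end, as too few were checked.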